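What has to be made and what has to be broken in `CC(C)(c1ccccc1Cl)[CH:4]=[O+:3][BH3-:5]>>CC(C)(c1ccccc1Cl)[CH2:4][O:3][BH2:5]`? H5-C4 has to form and B5-H5 has to break, so H5 leaves boron for carbon. In the same step C4-O3 drops to a single bond. The reactant carries a formal positive charge on O3 and a formal negative charge on B5, and the product carries neither. C4 is bonded to a carbon with two methyl groups and a benzene ring, and that ring has a chlorine atom next to the point of attachment. None of those atoms bears a label.

The step drawn here, read from left to right, is a hydride shift from boron to carbon in the Lewis adduct of a borane and a carbonyl compound.

The saddle point and the minima on both sides were optimised at B3LYP-D3(BJ)/def2-SVP, and each other level named below is a single point on those geometries. Two things have to be known before any barrier can be trusted. How high is the barrier on the way from the reactant to the saddle point? And how far does that number differ from one level to the next?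

A convention comes first: the level here is B3LYP-D3(BJ)/def2-SVP in the gas phase and the kind of energy electronic energy, save where another is named; a barrier is measured from the reactant at its lowest located minimum. The step faces a barrier in electronic energy above the reactant at its lowest located minimum at B3LYP-D3(BJ)/def2-SVP in the gas phase that comes to 18.3 kcal/mol. Does that number belong to one level alone? Take the others in order, one functional after another and, within each, one basis set after another. The opening single point yields a barrier in electronic energy above the reactant at its lowest located minimum at B3LYP/6-31G(d)//B3LYP-D3(BJ)/def2-SVP in the gas phase that comes to 18.5 kcal/mol. The next entry brings a barrier in electronic energy above the reactant at its lowest located minimum at B3LYP-D3(BJ)/6-31G(d)//B3LYP-D3(BJ)/def2-SVP in the gas phase that comes to 17.7 kcal/mol. What has to be known now is the height under a second functional, at each of its two basis sets. One basis set brings a barrier in electronic energy above the reactant at its lowest located minimum at M06-2X/6-31G(d)//B3LYP-D3(BJ)/def2-SVP in the gas phase that comes to 16.5 kcal/mol. The other brings a barrier in electronic energy above the reactant at its lowest located minimum at M06-2X/6-311+G(d,p)//B3LYP-D3(BJ)/def2-SVP in the gas phase that comes to 15.7 kcal/mol.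

Now the reaction energies, taken in the same order, since a sceptic wants both ends of the step checked. The optimised minima have a reaction energy of -35.1 kcal/mol in electronic energy between the reactant and the product, each at its lowest located minimum at B3LYP-D3(BJ)/def2-SVP in the gas phase. The opening single point yields a reaction energy of -33.5 kcal/mol in electronic energy between the reactant and the product, each at its lowest located minimum at B3LYP/6-31G(d)//B3LYP-D3(BJ)/def2-SVP in the gas phase. Next stands a reaction energy of -34.9 kcal/mol in electronic energy between the reactant and the product, each at its lowest located minimum at B3LYP-D3(BJ)/6-31G(d)//B3LYP-D3(BJ)/def2-SVP in the gas phase. The second functional opens with a reaction energy of -38.2 kcal/mol in electronic energy between the reactant and the product, each at its lowest located minimum at M06-2X/6-31G(d)//B3LYP-D3(BJ)/def2-SVP in the gas phase. Its other basis set brings a reaction energy of -38.7 kcal/mol in electronic energy between the reactant and the product, each at its lowest located minimum at M06-2X/6-311+G(d,p)//B3LYP-D3(BJ)/def2-SVP in the gas phase.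

One question remains, and it concerns the barrier again: how large is the gap between each single point and the level of the geometry? Each has to be asked separately, in the order used above. From B3LYP-D3(BJ)/def2-SVP to B3LYP/6-31G(d)//B3LYP-D3(BJ)/def2-SVP the barrier, counted from the reactant at its lowest located minimum, moves by 0.2 kcal/mol, which counts as about the same; both barriers are in electronic energy in the gas phase. For the next entry, from B3LYP-D3(BJ)/def2-SVP to B3LYP-D3(BJ)/6-31G(d)//B3LYP-D3(BJ)/def2-SVP the barrier, counted from the reactant at its lowest located minimum, moves by 0.6 kcal/mol, which counts as about the same; both barriers are in electronic energy in the gas phase. Under the second functional, from B3LYP-D3(BJ)/def2-SVP to M06-2X/6-31G(d)//B3LYP-D3(BJ)/def2-SVP the barrier, counted from the reactant at its lowest located minimum, falls by 1.8 kcal/mol; both barriers are in electronic energy in the gas phase. And for its other basis set, from B3LYP-D3(BJ)/def2-SVP to M06-2X/6-311+G(d,p)//B3LYP-D3(BJ)/def2-SVP the barrier, counted from the reactant at its lowest located minimum, falls by 2.6 kcal/mol; both barriers are in electronic energy in the gas phase.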